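When methanimine meets the branched amine, what happens at the reacting atoms, and how high is the barrier?

Begin with the groups on the reacting atoms, as drawn in `[NH:5]=[CH2:7].CC[CH:2]([NH2:4])[CH2:3]C>>[H]/[N:4]=[CH:2]/CC.C[CH2:3][CH2:7][NH2:5]`. The class of this step gathers steps that start from two molecules, drawn from a public data set and recomputed at one level, in each of which, as here, a carbon-carbon bond forms, a hydrogen-nitrogen bond forms, a carbon-carbon bond breaks, a hydrogen-nitrogen bond breaks, a carbon-nitrogen single bond becomes a double bond and a carbon-nitrogen double bond becomes a single bond. In the steps of one class the same bonds change and the same ones share an atom; the members have at most 10 non-hydrogen atoms.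

In methanimine, C7 is a methylene end, double-bonded to N5, and N5 bears one hydrogen. In the amine, C2 is the central carbon of the chain. It bears one hydrogen, an amino group through N4, an ethyl group, and C3, the methylene carbon of a second ethyl group, with its methyl group attached. N4 bears H4 and another hydrogen.

Between these two molecules, C3-C2 breaks and C7-C3 forms. H4-N4 breaks and N5-H4 forms. C2-N4 rises to a double bond, and C7-N5 drops to a single bond. At the saddle point, C7, C3, C2, N4, H4 and N5 make up a ring of six atoms. Two new molecules result: an imine, in which C2 bears one hydrogen and the ethyl group and N4 bears one hydrogen, and a primary amine with the new C7-C3 bond, its N5 bearing two hydrogens.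

The two barriers are taken from the separated molecules; one level serves throughout, B3LYP-D3(BJ)/def2-SVP in the gas phase, for geometries and harmonic frequencies too; in this class two molecules meet at the saddle point. Zero-point energy is what a molecule's vibrations keep at absolute zero; a barrier takes in its change from starting point to saddle point. The electronic barrier of this step, 59.5 kcal/mol, becomes 57.5 kcal/mol with zero-point energy: the correction amounts to -2.0 kcal/mol. Among 91 steps of this class the correction runs from -3.0 kcal/mol to -0.1 kcal/mol in four cases of five, with -1.6 kcal/mol as its median; the step told here lies inside that range. With 1.6 kcal/mol taken off, the electronic barrier met the barrier with zero-point energy within 1.5 kcal/mol in at least four of five counted steps; the same serves for a further step of the class. For this step the median correction gives 57.9 kcal/mol, the computed barrier 57.5 kcal/mol: a gap of 0.4 kcal/mol, inside the margin.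

How often such an estimate holds was counted on some computed cases of the class; for further cases it may hold less often.

With the geometries unchanged, a better level, ωB97M-V/def2-TZVP, gives this step an electronic barrier of 71.6 kcal/mol.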